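`Br[C:3]([CH:6]=[CH2:2])=[CH2:7].O=C1C=CC(=O)[CH:8]=[C:9]1Br>>O=C1C=CC(=O)[C@H:8]2[CH2:7][C:3](Br)=[CH:6][CH2:2][C@@:9]12Br`

`C[C:3]([CH:6]=[CH2:2])=[CH2:7].O=C1C=CC(=O)[CH:8]=[C:9]1Br>>C[C:3]1=[CH:6][CH2:2][C@:9]2(Br)C(=O)C=CC(=O)[C@@H:8]2[CH2:7]1`

As drawn, from left to right, either reaction is a Diels-Alder reaction.

In the bromo member and the methyl member alike, the dienophile is the same molecule, a bromobenzoquinone: a six-membered carbon ring with two carbonyl groups opposite each other and two ring double bonds. One of these double bonds, C9-C8, is the reacting one. C9 carries a bromine atom, C8 carries a hydrogen, and each of the two is bonded to a carbonyl carbon. The diene in each member is a chain of four carbons, C2, C6, C3 and C7, with double bonds at C2-C6 and C3-C7 and a single bond at C6-C3. In both reactions two bonds form, C2-C9 and C7-C8, and no bond breaks outright. C2-C6, C3-C7 and C9-C8 each drop to a single bond, and C6-C3 rises to a double bond. The one group that is changed sits on C3: a bromine atom in the bromo member, a methyl group in the methyl member. C3 is an inner carbon of the diene and forms neither new bond; it is directly bonded to C7, which forms one. Each product has a new six-membered ring of C2, C6, C3, C7, C8 and C9, with its double bond at C6-C3. This ring is fused at C9-C8 to the former quinone ring, which keeps both carbonyl groups and its remaining double bond.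

The zero of both barriers is the separated molecules; the kind of energy and the medium stay the same throughout: electronic energy, in the gas phase; no lower barrier is named where the two lie within 1.0 kcal/mol; the energies at both levels rest on the geometries optimised at B3LYP-D3(BJ)/def2-SVP.

For the bromo member the barrier at B3LYP-D3(BJ)/def2-SVP is 7.2 kcal/mol, for the methyl member it is 6.0 kcal/mol: the two lie 1.2 kcal/mol apart, and the methyl member has the lower barrier.

At ωB97M-V/def2-TZVP the calculation gives 14.1 kcal/mol for the bromo member and 12.9 kcal/mol for the methyl member: the two lie 1.2 kcal/mol apart, and the methyl member has the lower barrier.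

With the change of level the bromo member's barrier moves by +6.9 kcal/mol and the methyl member's by +6.9 kcal/mol: taken as the methyl member's barrier less the bromo member's, the gap is -1.2 kcal/mol before the change and after, no move to the tenth.

For the 3,504 pairs counted in this class, which 3,747 reactions make up, the same change of level moves a barrier by 6.8 kcal/mol in the median and a pair's gap by 0.4 kcal/mol, sizes without sign; eight of ten gaps move by 0.8 kcal/mol or less; counted over the 2,050 pairs whose gap is called at B3LYP-D3(BJ)/def2-SVP: the same order at ωB97M-V/def2-TZVP in 1,708, the other order in 3, too close to call in 339; the count holds this pair too.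

If a further pair of this class is in question, the estimate of the gap at ωB97M-V/def2-TZVP is the gap at B3LYP-D3(BJ)/def2-SVP, to within 0.8 kcal/mol in eight cases of ten; a single barrier is another matter: its median move, 6.8 kcal/mol, is at least twice the gap's, 0.4 kcal/mol; none of these numbers says how accurate either level is.

For this pair the gap's move is 0.0 kcal/mol: within the 0.8 kcal/mol of eight in ten; the order of the two holds, with the methyl member the lower at B3LYP-D3(BJ)/def2-SVP as at ωB97M-V/def2-TZVP.

How often such an estimate holds was counted on some computed cases of the class; for further cases it may hold less often.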